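Start with the drawing and trust nothing else yet: `COC(=O)C[C:2](=[CH2:5])[N-:1][N+:8]#[C:3]C>>COC(=O)C[C:2]1=[N:1][N:8]=[C:3](C)[CH2:5]1`. C3 carries a methyl group and is triply bonded to N8, which bears the formal positive charge. N8 is joined to N1, which bears the formal negative charge. N1 sits on C2. C2 also carries the methylene end C5 and a side chain that leads through one methylene group to a methyl ester. C5 bears two hydrogens. As drawn, from left to right, this step is a 1,5-electrocyclisation of an N-vinyl nitrile imine.

The drawn product has a ring of five atoms. What has to change to get there? C3-C5 forms, and the drawing marks no bond as breaking. N1-C2 rises to a double bond and C2-C5 drops to a single bond, while C3-N8 is triple on the left and double on the right. The drawing leaves several things open. Does the path pass through an intermediate? How far has the new bond come at the saddle point? Does charge shift on its two ends? How high is the climb, and how much does that height depend on the method?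

Take the intermediate first: the path has a single stage, and the saddle point has a single imaginary frequency of 455i cm-1. The optimised structure has C3-C5 at 2.41 Å at the transition state, to be read against C3-C5 at 1.50 Å at the product end of the path. Charges are IAO charges and bond orders are Wiberg bond orders in the IAO basis, at B3LYP-D3(BJ)/def2-SVP. The new bond shows a C3-C5 bond order of 0.33 at the transition state, and C3-C5 has covered 26% of the way to its product bond order. What of the bonds around it? The same structure has an N1-C2 bond order of 1.34 and a C2-C5 bond order of 1.52. The nitrogen end of the chain has a C3-N8 bond order of 2.08 and an N1-N8 bond order of 1.31. So where on the path does this point stand? This is an early transition state.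

Now the charges at the two ends of the new bond. The calculation places -0.39 e on C5 at the reactant end of the path and -0.39 e on C5 at the transition state. For the other end it places 0.02 e on C3 at the reactant end of the path and 0.08 e on C3 at the transition state.

Only now the energy. Unless something else is named, an energy here is a free energy (low modes after Grimme, 1 M) at ωB97X-D/def2-SVP on geometries from B3LYP-D3(BJ)/def2-SVP in the gas phase, and a barrier is counted from the reactant at its lowest located minimum. In the calculation, keeping the structures of the saddle point and of the minima on both sides as B3LYP-D3(BJ)/def2-SVP gave them, the barrier in free energy (low modes after Grimme, 1 M) above the reactant at its lowest located minimum in the gas phase is 18.2 kcal/mol at B3LYP-D3(BJ)/def2-SVP, 16.3 kcal/mol at B3LYP-D3(BJ)/6-31G(d), 17.1 kcal/mol at M06-2X/6-311+G(d,p), 15.7 kcal/mol at PBE0-D3(BJ)/def2-TZVP and 17.5 kcal/mol at ωB97X-D/def2-SVP. Does a surrounding continuum shift that height? As computed, going from the gas phase to a conductor-like polarizable continuum model of acetonitrile at B3LYP-D3(BJ)/def2-SVP, in electronic energy, lowers the barrier, counted from the reactant at its lowest located minimum, by 1.2 kcal/mol. Where does the step end? It ends with a -46.9 kcal/mol reaction energy in free energy (low modes after Grimme, 1 M) between the separate, relaxed molecules of the two sides at ωB97X-D/def2-SVP//B3LYP-D3(BJ)/def2-SVP in the gas phase.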